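The forecaster's first thought on seeing `C[C:6](C)=[C:1](N)O` and `C[CH2:8][O:7]N` was that a ring of four reacting atoms which cleaves a bond at a saturated carbon should cost a great deal of energy. The forecaster reasoned that the amino and hydroxy groups on C1 would make C6 nucleophilic, and that C1 could carry cationic character. It reasoned that this substitution would take something off the barrier. Against that, the forecaster judged the aminooxy fragment to be a poor leaving group, and it thought that a displacement at C8 from the front side would be expensive. The forecaster argued that the two methyl groups on C6 would add to the cost. On the geometry, the forecaster pictured the ethyl carbon C8 as a flattened, cation-like unit handed between O7 and C6, so that C8-O7 should be heavily stretched. The contact O7-C1 was expected to be the longer of the two distances, since the forecaster pictured it as the collapse of an ion pair onto C1. The forecaster thought that the ring would nonetheless keep O7 fairly near C1. With one bond expected to be largely broken and one forming bond expected to be long, the forecaster judged that the transition state would be central.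

What the drawn structures themselves show is the following. The labelled reaction is `C[C:6](C)=[C:1](N)O.C[CH2:8][O:7]N>>C[C:6](C)([C@:1](N)(O)[O:7]N)[CH2:8]C`. In the reactants, C8 is the methylene carbon of the ethyl group and is bonded to O7, which also carries an amino group. C6 carries two methyl groups and is doubly bonded to C1, which bears the amino and the hydroxy group. In the product `C[CH2:8][C:6](C)(C)[C@:1](N)(O)[O:7]N`, C6 is a quaternary carbon and C1 carries three heteroatom substituents. Between the two pictures C8-C6 forms, O7-C1 forms and C8-O7 breaks, while C1-C6 drops to a single bond. The four reacting atoms make up a ring of four atoms at the transition state.

The RGD1 data set gives the saddle point and the energies: electronic energies at B3LYP-D3/TZVP in the gas phase, each side as the set optimised it, each molecule on its own. Ours, on the set's geometries, are the bond orders (Wiberg, IAO basis) and the IAO charges, at B3LYP-D3(BJ)/def2-SVP. The set assigned the saddle point to this reaction with a trained classifier, and it reports no path followed from it at a DFT level.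

The bond that breaks comes up for inspection at the outset of the geometric discussion. The optimised saddle point has C8-O7 at 2.11 Å at the transition state. For this distance, the forecast of 2.10 Å for C8-O7 came out 0.01 Å too short, which counts as a hit. The other contact of O7 is the one to C1, and the same structure places O7-C1 at 1.96 Å. The forecast of 2.40 Å for O7-C1 came out 0.44 Å too long. The set of changing distances is completed by C8-C6 at 2.45 Å.

Bond orders describe the same picture in another currency. The Wiberg analysis assigns a bond order of 0.38 for C8-O7, and the bond order of C8-C6 at the transition state, 0.38, and that of O7-C1, 0.33, are about the same. The former double bond retains a bond order of 1.31 for C1-C6 at the transition state. Expressed as shares of each bond's change between reactant and product: C8-O7 stands at 60% of its change in bond order, whereas C8-C6 stands at 39% of its change in bond order and O7-C1 stands at 37% of its change in bond order. On average the three forming and breaking bonds stand at 45% of their change in bond order, and the analysis attaches a synchronicity of 0.83 at the transition state. As to where the saddle point stands between the two sides, the blind forecast that the transition state would be central holds: the saddle point is central.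

The energies remain. The product side is characterised by a -28.2 kcal/mol reaction energy. For the back reaction the data set implies a 92.8 kcal/mol reverse barrier above the product. In the forward direction the calculation yields a barrier above the separate reactants that comes to 64.6 kcal/mol. On this quantity, the blind forecast of 70.0 kcal/mol for the barrier came out 5.4 kcal/mol too high. A second calculation, at the more reliable ωB97M-V/def2-TZVP//B3LYP-D3(BJ)/def2-SVP and with each molecule at its lowest located minimum, gives this step a forward barrier of 75.3 kcal/mol.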